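The bonds to account for in `CC(=O)/[CH:5]=[CH:2]/[CH:3]=[CH2:7].FC[CH:1]=[O:9]>>CC(=O)[C@H:5]1[CH:2]=[CH:3][CH2:7][C@H:1](CF)[O:9]1` are these: C7-C1 and C5-O9 form. C1-O9 drops to a single bond, C2-C5 and C7-C3 each drop to a single bond, and C3-C2 rises to a double bond. Reading the product, C5, C2, C3, C7, C1 and O9 close into a ring of six atoms, with the acetyl group on C5 and the fluoromethyl group on C1.

As drawn, from left to right, this step is a hetero-Diels-Alder reaction of a diene with a heterodienophile.

The transition state in these notes is exo, with the acetyl carbonyl group s-cis to the reacting C2-C5 double bond. Open questions for later me: how high is this saddle point, and how far does that figure move when I change what I call the barrier? Which kind of energy, which level, which medium? One saddle point, several correct numbers; the convention comes first. The level is ωB97M-V/def2-TZVP//B3LYP-D3(BJ)/def2-SVP in the gas phase, the energies are given in electronic energy and a barrier is counted from the separated molecules, unless something else is named.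

Starting from bare electronic energy, the saddle point carries a barrier of 24.2 kcal/mol above the separated molecules, in electronic energy at ωB97M-V/def2-TZVP//B3LYP-D3(BJ)/def2-SVP in the gas phase. Next on the ladder is a barrier of 26.6 kcal/mol above the separated molecules, in electronic energy with zero-point energy at ωB97M-V/def2-TZVP//B3LYP-D3(BJ)/def2-SVP in the gas phase. Then comes a barrier of 25.5 kcal/mol above the separated molecules, in enthalpy at ωB97M-V/def2-TZVP//B3LYP-D3(BJ)/def2-SVP in the gas phase. Free energy is the next stop, and I note each variant apart. The harmonic treatment gives a barrier of 40.0 kcal/mol above the separated molecules, in free energy (harmonic, 1 atm) at ωB97M-V/def2-TZVP//B3LYP-D3(BJ)/def2-SVP in the gas phase. The Grimme treatment of low modes gives a barrier of 40.4 kcal/mol above the separated molecules, in free energy (low modes after Grimme, 1 atm) at ωB97M-V/def2-TZVP//B3LYP-D3(BJ)/def2-SVP in the gas phase. The standard state of a free energy for dissolved species is the fixed reference concentration at which each species is counted. Moving to the molar standard state, the harmonic figure becomes a barrier of 38.1 kcal/mol above the separated molecules, in free energy (harmonic, 1 M) at ωB97M-V/def2-TZVP//B3LYP-D3(BJ)/def2-SVP in the gas phase. With both changes in place, the calculation has a barrier of 38.5 kcal/mol above the separated molecules, in free energy (low modes after Grimme, 1 M) at ωB97M-V/def2-TZVP//B3LYP-D3(BJ)/def2-SVP in the gas phase.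

Now keep the geometries and vary only the single-point level. Side by side, the barrier in electronic energy above the separated molecules in the gas phase, always with the saddle point and the minima on both sides as optimised at B3LYP-D3(BJ)/def2-SVP, comes to 18.2 kcal/mol at B3LYP-D3(BJ)/def2-SVP, 25.0 kcal/mol at B3LYP/6-31G(d), 20.1 kcal/mol at M06-2X/6-31G(d), 24.1 kcal/mol at M06-2X/def2-TZVP and 24.2 kcal/mol at ωB97M-V/def2-TZVP. How far does each sit from the level that made the geometries? For the first comparison, with B3LYP-D3(BJ)/def2-SVP as the reference, B3LYP/6-31G(d)//B3LYP-D3(BJ)/def2-SVP gives a barrier, counted from the separated molecules, that is 6.8 kcal/mol higher, in electronic energy in the gas phase. For the second, with B3LYP-D3(BJ)/def2-SVP as the reference, M06-2X/6-31G(d)//B3LYP-D3(BJ)/def2-SVP gives a barrier, counted from the separated molecules, that is 1.9 kcal/mol higher, in electronic energy in the gas phase. For the third, with B3LYP-D3(BJ)/def2-SVP as the reference, M06-2X/def2-TZVP//B3LYP-D3(BJ)/def2-SVP gives a barrier, counted from the separated molecules, that is 5.9 kcal/mol higher, in electronic energy in the gas phase.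

What does a continuum medium do to the figure at the geometry's own level? At B3LYP-D3(BJ)/def2-SVP, in electronic energy, a conductor-like polarizable continuum model of acetonitrile in place of the gas phase raises the barrier, counted from the separated molecules, by 2.2 kcal/mol. Beside that, at B3LYP-D3(BJ)/def2-SVP, in electronic energy, the SMD (solvation model based on density) continuum model of acetonitrile in place of the gas phase raises the barrier, counted from the separated molecules, by 1.7 kcal/mol. For the second solvent, at B3LYP-D3(BJ)/def2-SVP, in electronic energy, a conductor-like polarizable continuum model of toluene in place of the gas phase raises the barrier, counted from the separated molecules, by 1.3 kcal/mol. With the other model, at B3LYP-D3(BJ)/def2-SVP, in electronic energy, the SMD (solvation model based on density) continuum model of toluene in place of the gas phase raises the barrier, counted from the separated molecules, by 1.2 kcal/mol.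

Where does the step lead? The path has a -26.6 kcal/mol reaction energy between the minima at the two ends of the path, in electronic energy at ωB97M-V/def2-TZVP//B3LYP-D3(BJ)/def2-SVP in the gas phase. The geometry level has a -23.6 kcal/mol reaction energy between the minima at the two ends of the path, in electronic energy at B3LYP-D3(BJ)/def2-SVP in the gas phase.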